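`C[C:3]1=[C:10](C=O)[C@:9]2(F)[C:5](=O)[O:4][C@H:7]1[CH:11]=[CH:6]2`

In the reactant, the bridgehead C9 carries a fluorine atom and is bonded to the carbonyl carbon C5 of the lactone bridge. The other bridgehead, C7, carries a hydrogen atom and the bridge oxygen O4. Beside C9 stands C10 with its formyl group, and beside C7 stands C3 with its methyl group; C3 and C10 share a double bond. A second double bond joins C6 and C11. The step as drawn is `C[C:3]1=[C:10](C=O)[C@:9]2(F)[C:5](=O)[O:4][C@H:7]1[CH:11]=[CH:6]2>>O=[C:5]=[O:4].C[c:3]1[cH:7][cH:11][cH:6][c:9](F)[c:10]1C=O`. As drawn, from left to right, this step is a retro-Diels-Alder loss of carbon dioxide from the bicyclic adduct of a 2-pyrone and an alkyne. The bonds C9-C5 and C7-O4 break, so O4 and C5 leave as carbon dioxide, and the six carbons C3, C10, C9, C6, C11 and C7 remain as the benzene ring of the product.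

The forecaster reasoned that the fluorine on C9 would weaken the neighbouring carbon-carbon bond. The aldehyde on C10 should help to delocalize the developing pi system. The forecaster argued that both groups should lower the barrier relative to an unsubstituted bridged lactone. A strongly downhill step would be expected as well. The forecaster reasoned that the new benzene ring and the two strong double bonds of carbon dioxide would more than repay the two sigma bonds lost.

How high is the barrier, then? What follows is electronic energy at ωB97M-V/def2-TZVP on geometries from B3LYP-D3(BJ)/def2-SVP in the gas phase wherever nothing else is named, with each barrier counted from the reactant at its lowest located minimum. The calculation gives a barrier in electronic energy above the reactant at its lowest located minimum at ωB97M-V/def2-TZVP//B3LYP-D3(BJ)/def2-SVP in the gas phase that comes to 20.5 kcal/mol. The blind forecast of 27.0 kcal/mol for the barrier in electronic energy above the reactant at its lowest located minimum at ωB97M-V/def2-TZVP//B3LYP-D3(BJ)/def2-SVP in the gas phase lies 6.5 kcal/mol over the calculated value.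

Zero-point energy is the vibrational energy that a molecule retains even in its lowest vibrational state. With this term included, the step has a barrier in electronic energy with zero-point energy above the reactant at its lowest located minimum at ωB97M-V/def2-TZVP//B3LYP-D3(BJ)/def2-SVP in the gas phase that comes to 18.7 kcal/mol. The next kind of energy is enthalpy, which brings a barrier in enthalpy above the reactant at its lowest located minimum at ωB97M-V/def2-TZVP//B3LYP-D3(BJ)/def2-SVP in the gas phase that comes to 18.9 kcal/mol. Free energy comes next, and here the step has a barrier in free energy (harmonic, 1 atm) above the reactant at its lowest located minimum at ωB97M-V/def2-TZVP//B3LYP-D3(BJ)/def2-SVP in the gas phase that comes to 18.3 kcal/mol. The treatment of the low modes and the standard state enter through a barrier in free energy (low modes after Grimme, 1 M) above the reactant at its lowest located minimum at ωB97M-V/def2-TZVP//B3LYP-D3(BJ)/def2-SVP in the gas phase that comes to 18.5 kcal/mol.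

The method of calculation is the next variable. Keeping the structures of the saddle point and of the minima on both sides as B3LYP-D3(BJ)/def2-SVP gave them, the barrier in electronic energy above the reactant at its lowest located minimum in the gas phase is 15.7 kcal/mol at B3LYP-D3(BJ)/def2-SVP, 15.4 kcal/mol at B3LYP/6-31G(d), 21.0 kcal/mol at ωB97X-D/def2-SVP, 19.4 kcal/mol at ωB97X-D/def2-TZVP and 20.5 kcal/mol at ωB97M-V/def2-TZVP.

Solvent enters last. Going from the gas phase to the SMD (solvation model based on density) continuum model of acetonitrile at B3LYP-D3(BJ)/def2-SVP, in electronic energy, moves the barrier, counted from the reactant at its lowest located minimum, by 0.4 kcal/mol, which counts as about the same. With toluene, going from the gas phase to the SMD (solvation model based on density) continuum model of toluene at B3LYP-D3(BJ)/def2-SVP, in electronic energy, moves the barrier, counted from the reactant at its lowest located minimum, by 0.2 kcal/mol, which counts as about the same.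

The step leads to the substituted benzaldehyde and carbon dioxide. The path has a reaction energy of -49.2 kcal/mol in electronic energy between the minima at the two ends of the path at ωB97M-V/def2-TZVP//B3LYP-D3(BJ)/def2-SVP in the gas phase. The step has a reaction energy of -46.3 kcal/mol in electronic energy between the separate, relaxed molecules of the two sides at ωB97M-V/def2-TZVP//B3LYP-D3(BJ)/def2-SVP in the gas phase. The blind forecast of -50.0 kcal/mol for the reaction energy in electronic energy between the separate, relaxed molecules of the two sides at ωB97M-V/def2-TZVP//B3LYP-D3(BJ)/def2-SVP in the gas phase lies 3.7 kcal/mol under the calculated value.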